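Start with the groups, as drawn: `[CH:5]#[CH:6].CC(C)C[S:4][OH:7]>>CC(C)C[S@@:4]([CH:6]=[CH2:5])=[O:7]`. The sulfur S4 of the sulfenic acid carries an isobutyl group, joined through its methylene carbon, and the oxygen O7. O7 holds H7, the hydrogen that moves. The other molecule is ethyne: C5 and C6 share the triple bond, and each bears one hydrogen of its own, with no substituent on either carbon. On the sulfur side, then, the carbon chain branches one atom beyond the methylene carbon, and the alkyne side has hydrogens alone. H7 moves from oxygen to carbon: O7-H7 breaks and C5-H7 forms. S4 attaches to the other alkyne carbon, where C6-S4 forms. C5-C6 drops to a double bond, and S4-O7, as drawn, rises to a double bond. In the product, S4 bears a vinyl group through C6; C5 is a methylene end with two hydrogens, C6 bears one hydrogen and S4, and O7, with no hydrogen now, is the sulfoxide oxygen on S4.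

A card (the numbers of one class's reactions, counted together) of this reaction's class rests on 38 reactions that we have computed ourselves; each is, as drawn, a syn addition of a sulfenic acid to an alkyne over five centres, giving the vinyl sulfoxide; these reactions all pair ethyne or a terminal alkyne with methanesulfenic acid or another sulfenic acid; in all they have 5 to 9 non-hydrogen atoms. From one of the card's reactions to the next the group on the triple bond and the group on the sulfur of a sulfenic acid change. A barrier counts from the separated molecules; all energies are electronic, at ωB97M-V/def2-TZVP//B3LYP-D3(BJ)/def2-SVP in the gas phase. The card's barriers: median 13.2 kcal/mol; eight in ten from 8.6 kcal/mol to 15.7 kcal/mol. The card's test on itself: each member is left out in turn and given the median of the others; the mean absolute error is 1.9 kcal/mol, and 61% of the estimates lie within two kcal/mol. The card's estimate for this reaction, made without it, comes to 13.1 kcal/mol. The calculation on this reaction itself puts the barrier at 13.2 kcal/mol. Of the card's barriers eight in ten fill a range, and this one lies inside it. At 0.1 kcal/mol too low, the estimate's miss is smaller than the card's mean error of 1.9 kcal/mol. At the saddle point, C5-H7 measures 1.43 Å to 1.59 Å in eight of ten of the card's reactions, 1.45 Å by the card's estimate and 1.49 Å in the calculation; C6-S4 measures 2.32 Å to 2.42 Å in eight of ten of the card's reactions, 2.38 Å by the card's estimate and 2.34 Å in the calculation; O7-H7 measures 1.08 Å to 1.17 Å in eight of ten of the card's reactions, 1.16 Å by the card's estimate and 1.13 Å in the calculation.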